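Which bonds have to be made and broken, and between which labelled atoms, in `CC(=O)[C:8]#[N+:4][O-:2].C[C:3]#[C:6]Br>>CC(=O)[c:8]1[n:4][o:2][c:6](Br)[c:3]1C`? The step drawn here, read from left to right, is a 1,3-dipolar cycloaddition of a nitrile oxide to an alkyne. Take the partners one at a time. On the left you have the nitrile oxide `CC(=O)[C:8]#[N+:4][O-:2]`. Read along its chain: C8 is triple-bonded to N4, N4 carries a formal plus charge and is singly bonded to O2, and O2 carries a formal minus charge. Those three atoms are the part of this molecule that reacts. What else sits on them? C8 bears an acetyl group, so the carbonyl carbon of that group is joined directly to a reacting atom.

The other partner is the alkyne `C[C:3]#[C:6]Br`. Its triple bond runs between C3 and C6. C3 bears a methyl group and C6 bears a bromine atom, so each end of the triple bond carries one substituent and neither end carries a hydrogen.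

Now look at the right-hand side, `CC(=O)[c:8]1[n:4][o:2][c:6](Br)[c:3]1C`. Where do the new bonds go? C8-C3 forms, joining the carbon end of the nitrile oxide to the methyl-bearing carbon of the alkyne. O2-C6 forms, joining the oxygen end to the bromine-bearing carbon. Follow the atoms round: C8, N4, O2, C6, C3 and back to C8. The product has a ring of five atoms, with nitrogen and oxygen as neighbours in it.

And what gets broken? No bond breaks outright: every pair of atoms joined on the left is still joined on the right. C8-N4, a triple bond on the left, is a ring bond on the right, and C3-C6, also a triple bond on the left, is a ring bond there too. N4-O2 is a ring bond on the right as well. The formal charges on N4 and O2 are absent from the product as drawn. The acetyl group on C8, the methyl group on C3 and the bromine atom on C6 now stand on three adjacent ring atoms, and O2 is the ring neighbour of C6.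

At the saddle point the reacting atoms C8, N4, O2, C6 and C3 form a ring of five atoms. How far have C8-C3 and O2-C6 come there, and where does that stand among steps of the same class?

Counted from the complex of the two partners, the energies are electronic, at B3LYP-D3(BJ)/def2-SVP in the gas phase; how far a bond has come is measured by the share made of its change in Wiberg bond order from end to end of the path. 18.4 kcal/mol is the barrier, -77.5 kcal/mol the reaction energy. The saddle point has C8-C3 at 2.28 Å (bond order 0.24) and O2-C6 at 2.42 Å (bond order 0.16). The 118 steps of its class, computed alike, have a median of 18% for how far the two forming bonds have come at the saddle point, and eight of ten lie between 16% and 20%; here it is 17% on the mean: this step lies at the lower edge of that span, within a point of its end. Of these steps the half with a reaction energy of -76.2 kcal/mol or under has its saddle points at a median of 17%, the other half at 19%: in this class the bonds have come less far at the saddle points of the more downhill steps; this step is of the more downhill half. Three classes, computed alike and ordered by their median reaction energies, each with that median and, behind it, the median of how far the bonds have come at its saddle points: this step's own class, 118 steps: -76.2 kcal/mol, 18%; 142 steps of the kind a loss of carbon dioxide from a beta-lactone ([2+2] cycloreversion to an alkene): -14.7 kcal/mol, 59%; 333 steps of the kind a cheletropic loss of carbon monoxide from a cyclic ketone to a diene: +28.4 kcal/mol, 58%. A next step of this step's class has 2 points to allow for around the class's median: eight of ten or more of its steps keep within that; less far the more downhill that next step is.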